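`C[N:9]([CH:7]=[O:8])[SiH:3](C)C>>C/[N:9]=[CH:7]/[O:8][SiH:3](C)C`

`CC[C:7](=[O:8])[N:9](C)[SiH:3](C)C>>CC/[C:7]([O:8][SiH:3](C)C)=[N:9]\C`

Taken from left to right as drawn, the one reaction is a 1,3-shift of a silyl group from nitrogen to oxygen and so is the other.

The hydrogen member and the ethyl member share one reacting core of Si3, N9, C7 and O8, with a silicon that carries one hydrogen and two methyl groups and a nitrogen that carries one methyl group. On the left-hand side of each reaction, the silyl group stands on N9, N9 is bonded to C7, and C7 carries O8 as a carbonyl oxygen. On the right-hand side, the silyl group stands on O8, and O8 links it to C7. In both reactions, Si3-O8 forms and Si3-N9 breaks, N9-C7 rises to a double bond and C7-O8 drops to a single bond. The one group changed is the group on C7: the hydrogen member has a hydrogen there, the ethyl member an ethyl group. On each side, that group is attached directly to C7, an atom whose bonds to N9 and O8 change.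

A difference of 1.0 kcal/mol or less is too close to call; above that, the lower reaction energy is the more negative or less positive one; the four reaction energies are electronic energies, computed for the gas phase; at neither level is a structure relaxed again: reactants and products stand as optimised at B3LYP-D3(BJ)/def2-SVP; right-hand side less left-hand side, taken between the reactant and the product, each at its lowest located minimum: that is either member's reaction energy. At B3LYP/def2-SVP the reaction energy of the hydrogen member is 3.4 kcal/mol and that of the ethyl member 5.1 kcal/mol: the hydrogen member is lower in reaction energy by 1.7 kcal/mol. The reaction energies at B3LYP-D3(BJ)/def2-SVP are 4.7 kcal/mol (the hydrogen member) and 6.2 kcal/mol (the ethyl member): the hydrogen member is lower in reaction energy by 1.5 kcal/mol. The ethyl member's reaction energy less the hydrogen member's equals the energy of an exchange on paper, in which the ethyl member's reaction runs forwards and the hydrogen member's backwards. Between B3LYP/def2-SVP and B3LYP-D3(BJ)/def2-SVP the shifts in reaction energy are +1.3 kcal/mol for the hydrogen member, +1.1 kcal/mol for the ethyl member; with its sign, the difference is +1.7 kcal/mol before and +1.5 kcal/mol after the change, 0.2 kcal/mol apart. For this class the count runs over 244 pairs, which draw on 171 reactions: by size, reaction energies shift by 1.9 kcal/mol in the median and differences change by 0.2 kcal/mol; eight in ten differences change by no more than 0.5 kcal/mol; for the 115 pairs that can be ranked at B3LYP/def2-SVP, the ranking at B3LYP-D3(BJ)/def2-SVP is the same in 104, reversed in none and too close to call in 11; this pair is part of that count. For one more pair from the class, the difference at B3LYP/def2-SVP serves as the estimate at B3LYP-D3(BJ)/def2-SVP, to within 0.5 kcal/mol eight times out of ten; of the 115 ranked pairs the ranking survives in 104; the 0.2 kcal/mol of a difference compares with 1.9 kcal/mol for a reaction energy on its own: at least double; agreement between the two settings is counted; the accuracy of either level is a separate matter. For this pair the rule is off by 0.2 kcal/mol, a miss within the 0.5 kcal/mol that covers eight pairs in ten; the hydrogen member stays the lower member, at B3LYP/def2-SVP and at B3LYP-D3(BJ)/def2-SVP.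

How often such an estimate holds was counted on some computed cases of the class; for further cases it may hold less often.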